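`COC(=O)[C:4]1=[C:2](C(OC)OC)[N:8](C)[C:5](=[O:9])[C:6]1=[O:1]>>COC(=O)[C:4](/[C:2](C(OC)OC)=[N:8]/C)=[C:6]=[O:1].[C-:5]#[O+:9]`

`COC(=O)[C:4]1=[C:2](C(F)(F)F)[N:8](C)[C:5](=[O:9])[C:6]1=O>>COC(=O)[C:4](/[C:2](C(F)(F)F)=[N:8]/C)=[C:6]=O.[C-:5]#[O+:9]`

Each of the two reactions drawn here, read from left to right, is a loss of carbon monoxide from a pyrrole-2,3-dione to an imidoylketene.

The dimethoxymethyl member and the trifluoromethyl member are built on the same frame: a five-membered ring of N8, C2, C4, C6 and C5. In each, N8 carries a methyl group, C5 carries O9 as an amide carbonyl oxygen, C6 is a ketone carbon, C4 and C2 are joined by a double bond, and C4 carries a methyl ester group. The same two bonds break in each reaction, N8-C5 and C5-C6, and no bond forms between atoms that were apart. The ring opens, and C5 departs with O9 as carbon monoxide, in which C5-O9 is a triple bond. In the open chain, N8-C2 rises to a double bond, C6-C4 rises to a double bond, and C4-C2 drops to a single bond. C4, C6 and the oxygen on C6 make up the ketene unit, and C4 keeps its ester group. C2 and N8 make up the imine unit, with the methyl group still on N8. The one group that differs stands on C2. The dimethoxymethyl member has there a carbon bearing one hydrogen and two methoxy groups; the trifluoromethyl member has a carbon bearing three fluorine atoms. C2 loses no bond to a neighbour, but it is bonded to N8, an atom of a breaking bond, and its own bonds to N8 and C4 change order. Each reaction gives an imidoylketene that retains this group on C2, and carbon monoxide.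

No structure is optimised anew for either level: the geometries are those of B3LYP-D3(BJ)/def2-SVP; the numbers compared are electronic energies in the gas phase; gaps of 1.0 kcal/mol or less are left uncalled; for either member a barrier is the height above the reactant at its lowest located minimum. The dimethoxymethyl member comes to a barrier of 48.8 kcal/mol at B3LYP-D3(BJ)/def2-SVP, the trifluoromethyl member to one of 43.3 kcal/mol: the two lie 5.5 kcal/mol apart, and the trifluoromethyl member has the lower barrier. At B3LYP-D3(BJ)/def2-TZVP the calculation gives 43.7 kcal/mol for the dimethoxymethyl member and 38.6 kcal/mol for the trifluoromethyl member, a gap of 5.1 kcal/mol with the trifluoromethyl member as the lower. The change from B3LYP-D3(BJ)/def2-SVP to B3LYP-D3(BJ)/def2-TZVP moves the dimethoxymethyl member's barrier by -5.1 kcal/mol and the trifluoromethyl member's by -4.7 kcal/mol; the gap, the trifluoromethyl member's barrier less the dimethoxymethyl member's, goes from -5.5 kcal/mol to -5.1 kcal/mol: a move of 0.4 kcal/mol. Taking the counted pairs of the class together, 202 pairs of 139 reactions, a gap moves by 0.3 kcal/mol in the median where a barrier moves by 5.1 kcal/mol (sizes alone), and by 0.5 kcal/mol or less in eight pairs of ten; where the gap is called at B3LYP-D3(BJ)/def2-SVP, in 139 pairs, the order holds at B3LYP-D3(BJ)/def2-TZVP in 126, turns in none and is too close to call in 13; this pair is among those counted. When a further pair of the class is taken up, the estimate of the gap at B3LYP-D3(BJ)/def2-TZVP is the gap at B3LYP-D3(BJ)/def2-SVP, to within 0.5 kcal/mol in eight cases of ten; a single barrier is another matter: its median move, 5.1 kcal/mol, is at least twice the gap's, 0.3 kcal/mol; none of these numbers says how accurate either level is. With 0.4 kcal/mol, the move of this pair's gap lies within the 0.5 kcal/mol that eight of ten keep; the pair's order holds: the trifluoromethyl member has the lower barrier at B3LYP-D3(BJ)/def2-SVP and at B3LYP-D3(BJ)/def2-TZVP.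

How often such an estimate holds was counted on some computed cases of the class; for further cases it may hold less often.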